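At the reactant end of the path lies `CC(=O)/C=C(\C)C1OCCO1`. With its reacting atoms labelled, the step as drawn is `C[C:6](=[O:7])/[CH:2]=[C:5](/C1OCCO1)[CH3:9]>>C/[C:6]([OH:7])=[CH:2]/[C:5](C1OCCO1)=[CH2:9]`. C6 carries a methyl group and the carbonyl oxygen O7. C6 is joined by a single bond to C2, and C2 is joined by a double bond to C5. C5 bears the ring with its two oxygen atoms and also the methyl carbon C9, and one of the three hydrogens on C9 is named H9. Across the double bond, C9 stands cis to the carbonyl group, on the same side as C6. At this end H9 is bonded to C9, and O7 carries no hydrogen. The chain to look at runs from H9 through C9, C5, C2 and C6 to O7.

The step drawn here, read from left to right, is a [1,5] sigmatropic shift of hydrogen from a methyl group, cis to the carbonyl group, to the oxygen of an enone or enal, giving a dienol.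

The two drawings fix which bonds must change. H9-O7 forms and H9-C9 breaks. C9-C5 rises to a double bond, C2-C6 rises to a double bond, C5-C2 drops to a single bond, and C6-O7 drops to a single bond. On the right-hand side O7 is a hydroxyl oxygen on C6, and C9 is a methylene end on C5. The ring with the two oxygen atoms is drawn alike on both sides.

Next comes the path itself. Barriers are counted from the minimum at the reactant end of the path; unless something else is named they are given in electronic energy, in the gas phase, at B3LYP-D3(BJ)/def2-SVP. The bond orders are of Wiberg's kind, in the IAO basis and the charges are IAO charges. How do H9-O7 and H9-C9 stand near the start of the stretch in which the bonds change? 1% of the way along the stretch of the path in which the bonds change the electronic energy at B3LYP-D3(BJ)/def2-SVP in the gas phase lies 10.3 kcal/mol above the minimum at the reactant end of the path; H9-O7 measures 1.88 Å (bond order 0.04), H9-C9 measures 1.10 Å (0.89).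

Where does the transition state lie? The transition state lies at 44% of the stretch of the path in which the bonds change.

How high does it stand? The climb to it comes out as a barrier of 28.7 kcal/mol at B3LYP-D3(BJ)/def2-SVP in the gas phase, in electronic energy, above the minimum at the reactant end of the path. Beside it stands a barrier of 31.2 kcal/mol at ωB97M-V/def2-TZVP//B3LYP-D3(BJ)/def2-SVP in the gas phase, in electronic energy, above the minimum at the reactant end of the path.

Is that transition state early, central or late, going by the two bonds at H9? Early or late is judged here by the bond orders: on average the two forming and breaking bonds have come 53% of their way at the transition state (early under 40%, late over 60%), which makes it central; the place on the way, in per cent of the stretch, is a second measure. The path runs in one stage.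

How do H9-O7 and H9-C9 stand near the close of the stretch? 96% of the way along the stretch of the path in which the bonds change the electronic energy at B3LYP-D3(BJ)/def2-SVP in the gas phase lies 16.1 kcal/mol above the minimum at the reactant end of the path; H9-O7 measures 0.98 Å (bond order 0.77), H9-C9 measures 1.89 Å (0.07). From the point at 96% of that stretch the energy has 4.7 kcal/mol yet to fall to the minimum at the product end of the path. The calculation gives a reaction energy of 11.4 kcal/mol at B3LYP-D3(BJ)/def2-SVP in the gas phase, in electronic energy, between the minima at the two ends of the path.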